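Before trusting any barrier, look at what is drawn. The reactant `CC(C)[C@:9]1(C)[O:8][O:7][O:2][CH2:5]1` is a five-membered ring made of the chain O8, O7, O2 and the two carbons C5 and C9. C9 carries an isopropyl group and a methyl group and is bonded to O8. C5 is a plain methylene end and is bonded to O2. On the product side stand two molecules, `[O+:2]([O-:7])=[CH2:5]` and the ketone `CC(C)[C:9](C)=[O:8]`.

What has to happen to get from one side to the other? The C5-C9 bond breaks and the O7-O8 bond breaks, and with these the ring falls into its two fragments. C5-O2 rises to a double bond in the small fragment, with a formal positive charge on O2 and a negative one on O7. O8-C9 rises to a double bond in the ketone, which keeps both alkyl groups on C9. The O2-O7 bond stays drawn as it was.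

The structures say nothing about the height of the saddle point between the ring and its fragments. A number for that height means something only once its convention is fixed: energies are given in electronic energy at B3LYP-D3(BJ)/def2-SVP in the gas phase, unless something else is named, and a barrier is counted from the reactant at its lowest located minimum. The saddle point and the minima on both sides were optimised at that level, and every other level named below is a single point on those structures.

How high is the barrier at the geometry's own level? For this ring opening the computed result is a barrier in electronic energy above the reactant at its lowest located minimum at B3LYP-D3(BJ)/def2-SVP in the gas phase that comes to 18.8 kcal/mol. And where do the separated fragments lie against the ring? The same calculation yields a reaction energy in electronic energy between the separate, relaxed molecules of the two sides at B3LYP-D3(BJ)/def2-SVP in the gas phase that comes to 1.8 kcal/mol.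

What does the second basis set do to these two numbers? With it the step has a barrier in electronic energy above the reactant at its lowest located minimum at B3LYP-D3(BJ)/def2-TZVP//B3LYP-D3(BJ)/def2-SVP in the gas phase that comes to 19.1 kcal/mol. As for the shift, in electronic energy in the gas phase, the change from B3LYP-D3(BJ)/def2-SVP to B3LYP-D3(BJ)/def2-TZVP//B3LYP-D3(BJ)/def2-SVP moves the barrier, counted from the reactant at its lowest located minimum, by 0.3 kcal/mol, which counts as about the same. For the two sides it gives a reaction energy in electronic energy between the separate, relaxed molecules of the two sides at B3LYP-D3(BJ)/def2-TZVP//B3LYP-D3(BJ)/def2-SVP in the gas phase that comes to -3.4 kcal/mol.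

What remains to be asked of the third level? There the fragments come with a reaction energy in electronic energy between the separate, relaxed molecules of the two sides at ωB97X-D/def2-SVP//B3LYP-D3(BJ)/def2-SVP in the gas phase that comes to 5.2 kcal/mol. The saddle point has a barrier in electronic energy above the reactant at its lowest located minimum at ωB97X-D/def2-SVP//B3LYP-D3(BJ)/def2-SVP in the gas phase that comes to 24.5 kcal/mol. Against the starting level, in electronic energy in the gas phase, the change from B3LYP-D3(BJ)/def2-SVP to ωB97X-D/def2-SVP//B3LYP-D3(BJ)/def2-SVP raises the barrier, counted from the reactant at its lowest located minimum, by 5.7 kcal/mol. Outside that comparison, ωB97M-V/def2-TZVP, which benchmarks usually find more accurate, gives this step a reaction energy of +5.9 kcal/mol on the same geometries. In electronic energy the step is therefore uphill, not downhill.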